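Read the drawn structures first. In the hydrogen member, `[NH2:6][CH2:5][C@H:8](N)[CH:4]=O`, C8 carries an amino group, the aldehyde carbon C4 and C5, while C5 carries N6 as its amino group plus two hydrogens. In the amino member, `N[CH:5]([NH2:6])[C@H:8](N)[CH:4]=O`, the one difference sits on C5, where a second amino group stands in place of one of those hydrogens. C5 is a reacting atom: it gives up N6 and ends in a double bond to C8. The steps are `N[C@H:8]([CH:4]=O)[CH2:5][NH2:6]>>N[CH:8]=[CH2:5].O=[CH:4][NH2:6]` for the hydrogen member and `N[CH:5]([NH2:6])[C@H:8](N)[CH:4]=O>>N/[CH:5]=[CH:8]/N.O=[CH:4][NH2:6]` for the amino member. Two bonds break, C8-C4 and C5-N6, and one forms, N6-C4, with the reacting atoms in a ring of four atoms at the transition state. Both members release `NC=O`, and the alkene left behind is `C=CN` or `N/C=C/N`.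

From these structures the forecaster reasoned that N6 would leave C5 carrying its bonding pair toward C4. It reasoned that C5 would turn electron-poor at the transition state while the C8-C4 pair swung in to build the new pi bond. An amino group on C5 should share its lone pair with the emerging empty orbital, and the forecaster thought this would ease the departure of N6. A hydrogen on C5 would offer nothing of the sort, and the forecaster pictured a more charge-separated transition state for that member. The forecaster judged lone-pair interactions in the reactant and the second donor on the product alkene to be corrections of minor weight. The forecaster expected the amino member to have the lower barrier by a definite gap.

Energies are given in electronic energy at ωB97M-V/def2-TZVP//B3LYP-D3(BJ)/def2-SVP in the gas phase, unless something else is named, and a barrier is counted from the minimum at the reactant end of the path. The blind forecast that the amino member would have the lower barrier holds: the barrier in electronic energy above the minimum at the reactant end of the path at ωB97M-V/def2-TZVP//B3LYP-D3(BJ)/def2-SVP in the gas phase for the amino member, 49.2 kcal/mol, is lower than that for the hydrogen member, 61.7 kcal/mol. As to the size of the difference, the blind forecast of 6.0 kcal/mol for the gap by which the amino member would lie below the other, both barriers taken in electronic energy above the minimum at the reactant end of the path at ωB97M-V/def2-TZVP//B3LYP-D3(BJ)/def2-SVP in the gas phase, came out 6.5 kcal/mol too small. Side by side in the calculation, the barrier in electronic energy above the minimum at the reactant end of the path at ωB97M-V/def2-TZVP//B3LYP-D3(BJ)/def2-SVP in the gas phase of the amino member lies 12.5 kcal/mol below that of the hydrogen member.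

For the transition states, charges are IAO charges and bond orders are Wiberg bond orders in the IAO basis, at B3LYP-D3(BJ)/def2-SVP. The transition state is central in both members. The varied group sits on C5, and the bond to ask about next is C5-N6. The share of its change in bond order that C5-N6 has made at the transition state of the amino member, 62%, is larger than that at the transition state of the hydrogen member, 56%. Staying at C5, the charge on C5 at the transition state of the amino member, 0.13 e, is more positive than that at the transition state of the hydrogen member, -0.12 e. Turning to the nitrogen that changes partner, the charge on N6 at the transition state of the amino member, -0.51 e, is more negative than that at the transition state of the hydrogen member, -0.46 e. The forecaster's picture of a more charge-separated transition state for the hydrogen member does not hold for these charges on C5 and N6. N6-C4 is the bond that nitrogen forms with the aldehyde carbon. The share of its change in bond order that N6-C4 has made at the transition state of the hydrogen member, 64%, and that at the transition state of the amino member, 62%, are about the same. That leaves C8-C4, the bond that ties the aldehyde carbon to the rest of the chain. The share of its change in bond order that C8-C4 has made at the transition state of the hydrogen member, 45%, is larger than that at the transition state of the amino member, 21%. At its C8 end, the charge on C8 at the transition state of the amino member, -0.07 e, is more positive than that at the transition state of the hydrogen member, -0.10 e.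

Each member's bonds can also be ranked against one another. At the transition state of the hydrogen member, N6-C4 is further along than C8-C4. At the transition state of the amino member, C8-C4 is less advanced than N6-C4, and at the transition state of the amino member, N6-C4 and C5-N6 are about equally far along. At the product end of the path, the reaction energy in electronic energy between the minima at the two ends of the path at ωB97M-V/def2-TZVP//B3LYP-D3(BJ)/def2-SVP in the gas phase for the amino member, 4.2 kcal/mol, is higher than that for the hydrogen member, -8.6 kcal/mol.

Does the share of bond-order change made by C8-C4 at the transition state go along with the barrier here?

In this pair the lower barrier in electronic energy above the minimum at the reactant end of the path at ωB97M-V/def2-TZVP//B3LYP-D3(BJ)/def2-SVP in the gas phase goes with the smaller share of its change in bond order that C8-C4 has made at the transition state.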